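In `CO/[CH:6]=[CH:3]/[CH2:4][O:7][C:8]#[N:5]` a methoxy group sits on the alkene carbon C6, which is double-bonded to C3. C3 is joined to the methylene carbon C4, and C4 carries, through the oxygen O7, a cyanate group in which C8 is triply bonded to the terminal nitrogen N5. In the product `CO[C@@H:6]([CH:3]=[CH2:4])[N:5]=[C:8]=[O:7]` the nitrogen is attached to C6, which still bears the methoxy group, and the vinyl group now lies between C3 and C4. One bond is made and one is given up: N5-C6 forms, and O7-C4 breaks. The drawn structures show four further adjustments. C8-O7 rises to a double bond and C4-C3 rises to a double bond. N5-C8 drops to a double bond and C3-C6 drops to a single bond. The reacting atoms C6, C3, C4, O7, C8 and N5 form a ring of six atoms at the transition state.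

From the structures alone, the forecaster reasoned that the methoxy group on C6 would decide the timing. It reasoned that a loosening of the bond at C4 would leave positive charge spread over the three allyl carbons, and that the lone pair of the methoxy oxygen would stabilise this charge. The departing cyanate fragment was thought to carry the negative charge comfortably. The forecaster therefore expected the cleavage to run in front of the bond formation, with the new bond expected to close only beyond the saddle point. The path would then run in two stages through one saddle, and the transition state should be central in overall progress. The forecaster thought that the assistance of the methoxy group and the leaving group should bring the barrier down, and it guessed a value on that basis.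

Two conventions are needed to follow the path. For the energies, unless something else is named, an energy here is an electronic energy at B3LYP-D3(BJ)/def2-SVP in the gas phase, and a barrier is counted from the minimum at the reactant end of the path. For the bonds, by bond order is meant the Wiberg bond order in the IAO basis, by charge the IAO charge.

The place to look on the way from the reactant end is the top of the energy profile, where the two bonds at the ends of the allyl unit can be compared: at 24% of the stretch of the path in which the bonds change the electronic energy at B3LYP-D3(BJ)/def2-SVP in the gas phase is 6.0 kcal/mol above the minimum at the reactant end of the path, with N5-C6 at 2.68 Å (bond order 0.09), O7-C4 at 1.97 Å (0.37). Regarding the location of the saddle point, the blind forecast that the transition state would be central does not hold: judged by how far the bond changes have come, the transition state is early. The climb itself comes out as a 6.0 kcal/mol barrier in electronic energy above the minimum at the reactant end of the path at B3LYP-D3(BJ)/def2-SVP in the gas phase. A single-point energy on the same geometries gives a 9.8 kcal/mol barrier in electronic energy above the minimum at the reactant end of the path at ωB97M-V/def2-TZVP//B3LYP-D3(BJ)/def2-SVP in the gas phase. The blind forecast of 20.0 kcal/mol for the barrier in electronic energy above the minimum at the reactant end of the path at B3LYP-D3(BJ)/def2-SVP in the gas phase lies 14.0 kcal/mol over the calculated value.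

Beyond the top, the thing to watch is the distance between the nitrogen and the methoxy-bearing carbon, and what remains of the link between the cyanate oxygen and the methylene carbon. Close to the product end, at 98% of the stretch of the path in which the bonds change the electronic energy at B3LYP-D3(BJ)/def2-SVP in the gas phase is 18.0 kcal/mol below the minimum at the reactant end of the path, with N5-C6 at 1.55 Å (bond order 0.83), O7-C4 at 2.85 Å (0.01). On the sequence of the two bonds, the blind forecast that O7-C4 would change before N5-C6 along the path holds: along the path N5-C6 lags behind O7-C4. As to the profile of the path as a whole: the forecast that the path would run in two stages does not hold: the path has a single stage.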